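Which bonds change in the step `CCC(=O)/[CH:4]=[CH:3]/[CH2:2][N+:6](C)(C)[O-:7]>>CCC(=O)[C@H:4]([CH:3]=[CH2:2])[O:7][N:6](C)C`, and what does its barrier come to? C4 carries the carbonyl carbon of an ethyl ketone and one hydrogen, and a double bond joins it to C3, which also carries one hydrogen. C3 is bonded to the methylene carbon C2, and C2 is bonded to the positively charged N6. N6 carries two methyl groups and O7, the oxygen with the negative formal charge, and the reactant `CCC(=O)/[CH:4]=[CH:3]/[CH2:2][N+:6](C)(C)[O-:7]` is neutral overall. The step drawn here, read from left to right, is a [2,3]-Meisenheimer rearrangement of an allylic amine oxide. Between the labelled atoms, the new bond C4-O7 forms and the bond C2-N6 breaks. C3-C2 rises to a double bond, and C4-C3 drops to a single bond. In the product `[CH2:2]=[CH:3][C@H:4]([O:7][N:6](C)C)C(=O)CC`, C4 is a stereocentre that bears O7, the ketone carbonyl, one hydrogen and a vinyl group made up of C3 and C2. N6 is now a neutral nitrogen, and O7 is a neutral oxygen bonded to both C4 and N6. Geometries from B3LYP-D3(BJ)/def2-SVP; on them electronic energies in the gas phase, barriers from the reactant at its lowest located minimum. This step's barrier is 7.9 kcal/mol at B3LYP-D3(BJ)/def2-SVP and 10.7 kcal/mol at B3LYP-D3(BJ)/def2-TZVP: it moves by +2.8 kcal/mol. For that change the class's median is +2.4 kcal/mol over 33 steps computed alike; eight of ten lie between +1.1 kcal/mol and +3.2 kcal/mol; this step lies inside that span. The barrier at B3LYP-D3(BJ)/def2-TZVP of a next step computed alike is estimated by its barrier at B3LYP-D3(BJ)/def2-SVP with the class's median added, give or take 1.3 kcal/mol: eight of ten or more of the counted steps lay inside. If nothing is added, this step's barrier at B3LYP-D3(BJ)/def2-SVP is 2.8 kcal/mol off the one at B3LYP-D3(BJ)/def2-TZVP; with the median added the sum reads 10.3 kcal/mol and misses by 0.4 kcal/mol: within the allowance. This step is itself among the 33 steps counted. On the same geometries the more reliable ωB97M-V/def2-TZVP gives this step a barrier of 19.6 kcal/mol.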